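What could the forecaster see? It saw the structures, the bonds that change, the level and the medium. It could see no number of the calculation. I write the drawing down before anything else: `[C@@H]1(N(CC[C@@H]1Cc1c[nH]c2ccccc21)C(c1ccccc1)=O)[C:2](=O)[O-:9].[CH3:4][Br:1]>>C1C[C@@H]([C@@H]([C:2]([O:9][CH3:4])=O)N1C(c1ccccc1)=O)Cc1c2ccccc2[nH]c1.[Br-:1]`.

The step is a substitution of halide by a carboxylate.

I read the labels. C2 carries the carboxylate, and O9 bears the formal negative charge. C4 is the methyl carbon of the bromomethane, bonded to Br1. The substrate has a five-membered ring holding a nitrogen. That nitrogen bears a benzoyl group, and a ring carbon bears an indolylmethyl group. O9-C4 forms and C4-Br1 breaks.

Now the forecaster's reasoning, step by step. The forecaster pictured a backside attack, with O9 meeting C4 opposite the bromide. It reasoned that the large framework should matter little at a methyl carbon. The forecaster thought the charge spread over both carboxylate oxygens would make a weak nucleophile. The forecaster judged that the two partners would bind fairly strongly, and that part of that energy should be repaid at the transition state. It thought simple carboxylates reacting with bromomethane would be a fair guide to the height. The forecaster argued that the indole nitrogen-hydrogen bond or nearby carbon-hydrogen bonds might stabilise the carboxylate. That help should be greatest in the reactants and partly lost at the transition state, which should push the barrier slightly upward. The forecaster reasoned that the step should release energy as the ester bond forms and bromide departs. It concluded that the transition state should be somewhat early. It expected C4-Br1 to be stretched there, and it expected O9-C4 to be long beside its final length.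

I turn to the calculation. Counting starts at the complex of the two partners, with gas-phase electronic energy, where nothing else is named. The neural network potential OrbMol v2 provided both geometries and energies.

How high is the step? The computation finds a barrier of 14.4 kcal/mol. The blind guess of 14.0 kcal/mol for the barrier lies 0.4 kcal/mol under the calculated value. The path started from a single starting conformer.

I go to the bonds one at a time. GFN2-xTB yielded both the charges and the Wiberg bond orders. I read an O9-C4 bond order of 0.31 at the transition state beside a C4-Br1 bond order of 0.58. For the carboxylate carbon I note a C2-O9 bond order of 1.39.

Now the lengths. The bromomethane side has C4-Br1 measuring 1.97 Å at the reactant end. The optimised saddle point has C4-Br1 at 2.40 Å at the saddle point. The forecast of 2.30 Å for C4-Br1 is 0.10 Å shorter than the calculated value.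

One bond remains. The ester side has O9-C4 measuring 1.45 Å at the path's product end. The saddle point has O9-C4 of length 2.02 Å at the saddle. The forecast of 2.05 Å for O9-C4 is 0.03 Å longer than the calculated value. The potential approximates ωB97M-V/def2-TZVPD.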